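Let us put the molecule on the board and read it slowly: `CC(=O)c1ccc(/[CH:4]=[CH:7]/[O:2][CH2:1][CH:9]=[CH2:8])cc1`. C4 carries a benzene ring, and that ring has an acetyl group at the para position. C4 is double-bonded to C7, and C7 carries one hydrogen and the ether oxygen O2. From O2 we go on to the methylene carbon C1, then to C9, and C9 is double-bonded to the terminal methylene carbon C8. We have a chain of six atoms, C4, C7, O2, C1, C9, C8, with a double bond at each end of it, and C4 is the atom of the six that bears the aryl group.

Now we draw what happens to it: `CC(=O)c1ccc(/[CH:4]=[CH:7]/[O:2][CH2:1][CH:9]=[CH2:8])cc1>>CC(=O)c1ccc([C@@H:4]([CH2:8][CH:9]=[CH2:1])[CH:7]=[O:2])cc1`. C4-C8 forms and O2-C1 breaks. Reading across the arrow, we see that C7-O2 rises to a double bond and C1-C9 rises to a double bond, while C4-C7 drops to a single bond and C9-C8 drops to a single bond. C7 is now an aldehyde carbon, and C4 is a stereocentre that carries the aryl ring, the aldehyde group and the allyl chain of C8, C9 and C1.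

Where, then, is the fork? Both paths make and break those very bonds. What separates them is the shape of the ring of six reacting atoms at the saddle point: one path goes by a chair, the other by a boat. The products as drawn, `[CH2:1]=[CH:9][CH2:8][C@H:4]([CH:7]=[O:2])c1ccc(C(C)=O)cc1` from the chair and `[CH2:1]=[CH:9][CH2:8][C@@H:4]([CH:7]=[O:2])c1ccc(C(C)=O)cc1` from the boat, are mirror images, but the configuration drawn at C4 is arbitrary: the reactant is achiral, and each path gives both enantiomers.

What should the two shapes do to the energy? The forecaster reasoned that the chair would stagger the allyl and vinyl fragments across the forming ring. It reasoned that the boat would eclipse them and bring them into repulsive contact. The forecaster argued that the aryl group on C4 would be forced nearer to the allyl fragment in the boat. It judged that this would widen the preference for the chair slightly. The forecaster expected that the chair path would have the lower barrier, and it guessed a size for the gap between the two.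

For the energies, the level is ωB97M-V/def2-TZVP//B3LYP-D3(BJ)/def2-SVP in the gas phase and the energies are given in electronic energy, unless something else is named; a barrier is counted from the reactant at its lowest located minimum. On the ordering, the blind forecast that the chair path would have the lower barrier holds: the barrier in electronic energy above the reactant at its lowest located minimum at ωB97M-V/def2-TZVP//B3LYP-D3(BJ)/def2-SVP in the gas phase on the chair path, 31.8 kcal/mol, is lower than that on the boat path, 35.8 kcal/mol. The blind forecast of 6.0 kcal/mol for the gap by which the chair path would lie below the other, both barriers taken in electronic energy above the reactant at its lowest located minimum at ωB97M-V/def2-TZVP//B3LYP-D3(BJ)/def2-SVP in the gas phase, came out 2.0 kcal/mol too large, which counts as a hit.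

Setting the two saddle points side by side, the barrier in electronic energy above the reactant at its lowest located minimum at ωB97M-V/def2-TZVP//B3LYP-D3(BJ)/def2-SVP in the gas phase of the boat path lies 4.0 kcal/mol above that of the chair path. The chair path is favoured over the boat path, of the paths computed. What of the products beyond those saddle points? The reaction energy in electronic energy between the separate, relaxed molecules of the two sides at ωB97M-V/def2-TZVP//B3LYP-D3(BJ)/def2-SVP in the gas phase on the chair path, -15.5 kcal/mol, and that on the boat path, -16.0 kcal/mol, are about the same. Since enantiomers are equal in energy, the small gap can only come from the conformers computed.

Now we look inside the saddle points themselves, and for that we need a convention: the charges are IAO charges and the bond orders are of Wiberg's kind, in the IAO basis, at B3LYP-D3(BJ)/def2-SVP. We begin with their place along the path: the transition state is central in both paths. Next we take the two bonds we wrote on the board and ask about them on each shape in turn. O2-C1 is further along than C4-C8 at the chair transition state. We put the same question to the other shape: O2-C1 is further along than C4-C8 at the boat transition state. Here is where the two shapes part: the synchronicity at the boat transition state, 0.58, is smaller than that at the chair transition state, 0.65. We go through the remaining measures of the two saddle points: the two paths are about the same in the mean share of their change in bond order that the two forming and breaking bonds have made, the charge on C4, the charge on O2, the charge on C1 and the charge on C8, all at the transition state.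

The method that gave us the geometries has barriers of its own, and we write those on the board as well: the barrier in electronic energy above the reactant at its lowest located minimum at B3LYP-D3(BJ)/def2-SVP in the gas phase on the chair path, 26.5 kcal/mol, is lower than that on the boat path, 29.7 kcal/mol.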